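The forecaster saw only the drawn structures, the list of bonds that change, the level and the medium; no energy, length or bond order of the calculation was available to it. The step is `[H]/[N:1]=[C:7](\O)[C:4](C)=[C:3](C)C>>C[C:4]1=[C:7](O)[NH:1][C:3]1(C)C`. In the reactant `[H]/[N:1]=[C:7](\O)[C:4](C)=[C:3](C)C` the atoms N1, C7, C4 and C3 stand in an unbroken chain of two double bonds joined by a single one. C7 bears the hydroxyl group, C4 one methyl group and C3 two methyl groups. In the product `C[C:4]1=[C:7](O)[NH:1][C:3]1(C)C` the two ends of this chain are joined, so a ring of four atoms closes. C3-N1 forms. C3-C4 drops to a single bond, C7-C4 rises to a double bond, and N1-C7 drops to a single bond.

The forecaster pictured the step as a pericyclic closure of a four-electron chain onto a small ring. It reasoned that closures of this kind should carry a high intrinsic barrier. The product was expected to lie well above the reactant in energy, and the forecaster held that this cost would push the barrier up further. The forecaster argued that a step so costly should have its transition state displaced toward the product. The forming bond was therefore expected to be already rather short at the saddle point, and the forecaster thought that a bond from carbon to nitrogen would be shorter there than one between two carbons.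

The geometry comes first. At the saddle point the reacting atoms form the ring of four, and the calculation gives C3-N1 measuring 2.08 Å at the transition state, against C3-N1 measuring 1.52 Å at the product end of the path. For the electronic side, the bond orders are of Wiberg's kind, in the IAO basis and the charges are IAO charges, at B3LYP-D3(BJ)/def2-SVP. The new contact then appears as a C3-N1 bond order of 0.48 at the transition state, and C3-N1 stands at 49% of its change in bond order. The three bonds of the old chain show a C3-C4 bond order of 1.24, a C7-C4 bond order of 1.37 and an N1-C7 bond order of 1.41. As to the course of the change, along the path the bonds change in one stage. The charges at the two ends of the chain can be followed as well: the calculation finds C3 with a charge of 0.06 e at the reactant end of the path and N1 with a charge of -0.49 e. At the saddle point it finds C3 with a charge of 0.21 e at the transition state and N1 with a charge of -0.49 e.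

The question of height remains. On the convention, what follows is electronic energy at M06-2X/def2-TZVP on geometries from B3LYP-D3(BJ)/def2-SVP in the gas phase wherever nothing else is named, with each barrier counted from the minimum at the reactant end of the path. For the closure the calculation gives a barrier of 48.7 kcal/mol in electronic energy above the minimum at the reactant end of the path at M06-2X/def2-TZVP//B3LYP-D3(BJ)/def2-SVP in the gas phase. The ring itself comes with a reaction energy of 17.6 kcal/mol in electronic energy between the minima at the two ends of the path at M06-2X/def2-TZVP//B3LYP-D3(BJ)/def2-SVP in the gas phase.

The guesses can now be taken one by one. On the length of the forming bond, the blind forecast of 2.05 Å for C3-N1 at the transition state came out 0.03 Å too short, which counts as a hit. On the place of the saddle point along the path, the blind forecast that the transition state would be late does not hold: the saddle point is central. On the height, the blind forecast of 42.0 kcal/mol for the barrier in electronic energy above the minimum at the reactant end of the path at M06-2X/def2-TZVP//B3LYP-D3(BJ)/def2-SVP in the gas phase came out 6.7 kcal/mol too low.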